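We begin with the bonds that form and break, and we put the step for our cobalt hydride alkene complex on the board: `[CoH:5]<-1(<-[C-]#[O+])(<-[C-:3]#[O+])(<-[CH2:4]=[CH:2]1CCCN1C[C@@H](/C=C/c2ccccc2)CCC1)<-[P:6](c1ccccc1)(c1ccccc1)c1ccccc1>>[Co:5](<-[C-:3]#[O+])(<-[P:6](c1ccccc1)(c1ccccc1)c1ccccc1)([C@H:2]([CH3:4])CCCN1CCC[C@@H](C1)/C=C/c1ccccc1)<-[C-]#[O+]`

C4-H5 forms while Co5-H5 and Co5-C4 turn into an agostic contact. In kind, the step is an insertion of an alkene into a cobalt-hydrogen bond that gives the branched alkyl. In the starting complex Co5 carries triphenylphosphine and two carbon monoxide ligands. Co5 also carries H5 and the side-on alkene C2-C4, and C2 bears a chain that ends in a piperidine ring with a styryl group. At the start the alkene is already lined up with the bond from Co5 to H5. On Co5, P6 starts beside H5, and at the end it still stands beside H5. The energies and structures were computed with the neural network potential OrbMol v2; OrbMol v2 aims to copy ωB97M-V/def2-TZVPD, and a small network taught at that level on similar steps corrected energies and geometries alike. The complex was taken as a singlet throughout. One arrangement of the ligands was computed, and no other reactive group of the molecule was tried.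

The forecaster had the structures, the type of step, the method and a remark on the start, and no number. The forecaster judged that the metal began with a full electron count and that insertion took away the donation of the alkene, leaving an unsaturated alkyl that recovered only part of this through a weak agostic contact. It reasoned that hydride transfer on a first-row metal was usually easy, as the spherical orbital of hydrogen bonds in many directions, and that the aligned alkene needed no large reorganisation. It weighed the electron-rich phosphine, which made the hydride more nucleophilic yet held the alkene more firmly, and it judged that crowding at C2 raised the barrier slightly, to a modest value. The forecaster reasoned that the new carbon-hydrogen and metal-carbon bonds roughly balanced the lost metal-hydrogen bond and alkene donation, with agostic or distant amine contact offsetting part of the cost of an unsaturated, strained product, and it placed the step slightly downhill. It expected a four-centred saddle point, fairly early to middle, with Co5-H5 stretched only modestly and C4-H5 still long.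

Now we turn to the calculation. The zero is the first minimum, in gas-phase electronic energy. We find a saddle point 3.5 kcal/mol above the start. A single initial conformer stands behind the barrier. The second minimum sits 3.3 kcal/mol below the first, and we read off an activation barrier of 6.8 kcal/mol for the way back. The electronic energies hold no zero-point energy, while a hydrogen moves in this step.

We follow the hydrogen first. At the saddle point C4-H5 is 1.61 Å, in the second minimum 1.16 Å. Co5-H5 is 1.47 Å in the first minimum, 1.50 Å in the transition structure and 1.74 Å in the second minimum. Then we watch the alkene carbons. In the first minimum Co5-C4 is 2.21 Å, at the transition state 2.13 Å, in the second minimum 2.18 Å. C2-C4 moves from 1.36 Å in the first minimum to 1.40 Å at the transition state and to 1.50 Å in the second minimum. At the saddle point Co5-C2 is 2.08 Å, in the second minimum 1.94 Å. The angle C2-Co5-H5 measures 88° in the transition state, and the angle Co5-H5-C4 is 86° at the saddle. Co5-C3 is 1.75 Å in the first minimum, 1.78 Å at the transition state and 1.77 Å in the second minimum. At the end H5 and C4 are held by Co5 in an agostic contact that is not drawn.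

Now we lay the forecast beside all this. The forecast of 8.0 kcal/mol for the barrier came out 4.5 kcal/mol too high, and the guess of -1.0 kcal/mol for the end minus the start turned out 2.3 kcal/mol too high. The guess of 1.72 Å for C4-H5 in the transition state came out 0.11 Å too long, and the forecast of 1.55 Å for Co5-H5 in the transition state came out 0.05 Å too long. Just this step of the cycle was computed. Which carbon ends on cobalt was set by the drawing and not found by the calculation.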